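Question: what happens to the bonds of the amidine in the step `[H]/N=[C:8](\N)[C:3](=C)/[CH:7]=[CH:6]\[CH3:2]>>C=[C:3]=[CH:7][CH:6]=[CH2:2].[H]/N=[CH:8]\N`?

The bonds change in a ring of six reacting atoms at the saddle point, running C8, C3, C7, C6, C2, H2 and back to C8. A carbon-hydrogen bond forms, a carbon-carbon bond breaks, a carbon-hydrogen bond breaks, two carbon-carbon single bonds become double bonds and a carbon-carbon double bond becomes a single bond: this pattern the step shares with the other members of its class, steps that start from one molecule, all from two public data sets, all recomputed at one level. For the class it counts which bonds change and which of them share an atom, nothing else in the molecule; no member has more than 9 non-hydrogen atoms.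

The reactant is an open chain of five carbons with an amidine group on it. C2 is a methyl carbon, and H2 is one of its three hydrogens. C2 is joined to C6, C6 is doubly bonded to C7, and C7 is joined to C3. C3 carries a double bond to a terminal methylene group and a single bond to C8. C8 is the amidine carbon: it bears an imine nitrogen with one hydrogen and an amino nitrogen, and no hydrogen of its own.

H2 passes from C2 to C8: the C2-H2 bond breaks and the C8-H2 bond forms. The C8-C3 bond breaks, and two molecules result. C2-C6 rises to a double bond, C7-C6 drops to a single bond and C3-C7 rises to a double bond.

New in the products: C8 bears the former H2 where it bore C3, which makes the small molecule formamidine, and C3 stands between two double bonds, in a five-carbon chain with C2 as its methylene end.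

In this class one molecule passes through the saddle point; level, geometries and harmonic frequencies: B3LYP-D3(BJ)/def2-SVP, gas phase; both barriers count from the minimum at the reactant end of the path. A barrier with zero-point energy is the electronic barrier plus the change in the energy that vibrations retain at absolute zero. A correction of -4.4 kcal/mol leads from this step's barrier of 75.8 kcal/mol in electronic energy to 71.4 kcal/mol with zero-point energy. 30 of this class's steps give a median correction of -4.6 kcal/mol; their middle four fifths span -5.7 kcal/mol to -3.9 kcal/mol; the step told here lies inside that range. With 4.6 kcal/mol taken off, the electronic barrier met the barrier with zero-point energy within 1.1 kcal/mol in at least four of five counted steps; the same serves for a further step of the class. Here: 75.8 kcal/mol less 4.6 kcal/mol leaves 71.2 kcal/mol, against 71.4 kcal/mol computed: 0.2 kcal/mol apart, inside the margin.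

How often such an estimate holds was counted on some computed cases of the class; for further cases it may hold less often.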